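The forecaster pictured a single ring-closing event on seeing the two structures. The reaction as drawn is this: `COC(=O)C[C:9]#[N+:8][S-:6].c1coc([CH:5]=[CH2:3])n1>>COC(=O)C[C:9]1=[N:8][S:6][CH2:3][C@H:5]1c1ncco1`. As drawn, from left to right, this step is a 1,3-dipolar cycloaddition of a nitrile sulfide to an alkene. Partner A is `COC(=O)C[C:9]#[N+:8][S-:6]`, which bears S6, N8 and C9, and partner B is `[CH2:3]=[CH:5]c1ncco1`, which bears C3 and C5. Reading the drawing, C9 is joined to N8, N8 is joined to S6, and C9 also carries the methylene of the ester side chain. C3 is the terminal carbon of the vinyl group, and C5 carries the oxazole ring. Two bonds form, C9-C5 and S6-C3. The product holds a five-membered ring.

Three things have to be known: how high the barrier is, how long the forming bonds are at the transition state, and what that transition state looks like. Take the barrier. The forecaster reasoned that a nitrile sulfide should be a reactive dipole. It reasoned that bending this dipole should cost it little. The forecaster judged a conjugated alkene to be a good partner, and it expected the oxazole on C5 to lower the barrier.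

Then the distances. The forecaster reasoned that the bond between the two carbons, both second-row atoms, should be the shorter one. It assumed a larger atom with a longer equilibrium length at sulfur, and it expected S6-C3 to stay quite long.

And the look of the transition state? The forecaster judged the step strongly exothermic because two new sigma bonds would be gained. It concluded that the transition state should lie early, with both forming bonds still extended.

What remains is the calculation, and it has to answer in the same sequence. Any height needs a convention behind it: unless something else is named, an energy here is an electronic energy at PBE0-D3(BJ)/def2-TZVP on geometries from B3LYP-D3(BJ)/def2-SVP in the gas phase, and a barrier is counted from the separated molecules. Which starting point is meant? Both have to be named. The path shows a barrier of 8.8 kcal/mol in electronic energy above the complex of the two partners at PBE0-D3(BJ)/def2-TZVP//B3LYP-D3(BJ)/def2-SVP in the gas phase. Next to it stands a barrier of 0.3 kcal/mol in electronic energy above the separated molecules at PBE0-D3(BJ)/def2-TZVP//B3LYP-D3(BJ)/def2-SVP in the gas phase. The blind forecast of 11.5 kcal/mol for the barrier in electronic energy above the separated molecules at PBE0-D3(BJ)/def2-TZVP//B3LYP-D3(BJ)/def2-SVP in the gas phase was 11.2 kcal/mol too high.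

What separates the two carbons at the saddle point? The optimised structure has C9-C5 measuring 2.27 Å at the transition state. The forecast of 2.25 Å for C9-C5 was 0.02 Å too short, which counts as a hit. And the sulfur end? The same structure has S6-C3 measuring 2.57 Å. The forecast of 2.60 Å for S6-C3 was 0.03 Å too long, which counts as a hit. A distance means little without its end point, and the path supplies C9-C5 measuring 1.54 Å at the product end of the path and S6-C3 measuring 1.85 Å.

Is a distance enough? A second measure is needed. By bond order is meant the Wiberg bond order in the IAO basis, by charge the IAO charge, at B3LYP-D3(BJ)/def2-SVP. The forming bonds show C9-C5 with a bond order of 0.27 at the transition state and S6-C3 with a bond order of 0.35. The bonds inside the partners show C9-N8 with a bond order of 2.19 and C5-C3 with a bond order of 1.54.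

Which orbital pair lies closer? The gap from the HOMO of partner A to the LUMO of partner B at B3LYP-D3(BJ)/def2-SVP, 4.5 eV, is smaller than the gap from the HOMO of partner B to the LUMO of partner A at B3LYP-D3(BJ)/def2-SVP, 5.9 eV. Has charge moved between the partners? Partner A has given up 0.10 e of charge at the transition state, and partner B has taken up 0.10 e of charge at the transition state. Sulfur needs a look of its own, with -0.13 e on S6 at the reactant end of the path set beside 0.06 e on S6 at the transition state.

One question is left: how far have the bonds come? C9-C5 stands at 28% of its change in bond order, and S6-C3 stands at 36% of its change in bond order. The two forming bonds have made 32% of their change in bond order on average. The blind forecast that the transition state would be early holds: this is an early transition state.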